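Notes to self on this step, for later. The forecaster saw `C[B:6](C)[CH2:2]/[CH:1]=[CH:4]\c1ccc(Cl)cc1>>C[B:6](C)[C@@H:4](c1ccc(Cl)cc1)[CH:1]=[CH2:2]` and thought first that boron would travel along the three-carbon chain with no other partner involved.

The step drawn here, read from left to right, is a 1,3-borotropic shift of an allylboron compound.

Reading the left side: B6 carries two methyl groups and is bonded to the methylene carbon C2. C2 is bonded to C1, C1 and C4 share the double bond, and C4 bears the chlorinated aryl ring. On the right side, B6 sits on C4, which still bears the ring, and C1 and C2 share the double bond as a terminal vinyl group. So B6-C4 forms and B6-C2 breaks, while C1-C4 drops to a single bond and C2-C1 rises to a double bond.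

The forecaster pictured boron bridging C2 and C4 with its empty p orbital reaching both ends of the allyl π system. The forecaster reasoned that the substituents would decide height and direction. The forecaster argued that conjugation of the alkene with the aryl ring would stabilise the reactant. The product should have lost that conjugation, with its vinyl group at the end of the chain. So the step should be uphill, and the transition state should be late. At such a transition state the forecaster expected the forming B6-C4 to be short already, and it expected the breaking B6-C2 to be stretched past a normal boron-carbon length. The aryl ring on C4 should help somewhat, since partial positive character at the carbon receiving boron would spread into the ring. The barrier should then be set by the lost conjugation weighed against that benzylic stabilisation.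

Now the calculation, one item at a time. Unless something else is named, an energy here is an electronic energy at ωB97X-D/def2-TZVP on geometries from B3LYP-D3(BJ)/def2-SVP in the gas phase, and a barrier is counted from the minimum at the reactant end of the path. The climb comes out as a 14.6 kcal/mol barrier in electronic energy above the minimum at the reactant end of the path at ωB97X-D/def2-TZVP//B3LYP-D3(BJ)/def2-SVP in the gas phase. The blind forecast of 17.0 kcal/mol for the barrier in electronic energy above the minimum at the reactant end of the path at ωB97X-D/def2-TZVP//B3LYP-D3(BJ)/def2-SVP in the gas phase was 2.4 kcal/mol too high. Next comes a 4.3 kcal/mol reaction energy in electronic energy between the minima at the two ends of the path at ωB97X-D/def2-TZVP//B3LYP-D3(BJ)/def2-SVP in the gas phase.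

On to the two bonds at boron, starting with the one that has to go. The optimised structures have B6-C2 at 1.59 Å at the reactant end of the path, then B6-C2 at 1.88 Å at the transition state. The forecast of 2.25 Å for B6-C2 was 0.37 Å too long. For the bond that forms, the target is B6-C4 at 1.60 Å at the product end of the path, and the path passes through B6-C4 at 1.83 Å at the transition state. The forecast of 2.10 Å for B6-C4 was 0.27 Å too long. Side by side, B6-C2 at the transition state, 1.88 Å, is longer than B6-C4, 1.83 Å.

For charges and bond orders I need the convention written down once. By bond order is meant the Wiberg bond order in the IAO basis, by charge the IAO charge, at B3LYP-D3(BJ)/def2-SVP. The migrating atom comes with 0.35 e on B6 at the reactant end of the path, set against 0.20 e on B6 at the transition state. For the carbon that boron leaves, the pair is -0.38 e on C2 at the reactant end of the path and -0.30 e on C2 at the transition state.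

How far along are the bonds at the top of the climb? The two bonds at boron show a B6-C4 bond order of 0.57 beside a B6-C2 bond order of 0.53. Within the three-carbon chain the calculation has a C2-C1 bond order of 1.32 and a C1-C4 bond order of 1.21. B6-C4 has covered 60% of the way to its product bond order. Likewise, B6-C2 has covered 47% of the way to its product bond order. The two forming and breaking bonds have made 54% of their change in bond order on average, and the structure has a synchronicity of 0.88 at the transition state. Along the path the bonds change in one stage. The blind forecast that the transition state would be late does not hold: the transition state is central.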